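At the reactant end of the path, before any bond has started to change, the two molecules are still separate, and the whole change reads `C/[N+:9]([CH2-:8])=[CH:3]/C#N.FC(F)(F)[CH:2]=[CH2:1]>>C[N:9]1[CH2:8][CH2:1][C@H:2](C(F)(F)F)[C@H:3]1C#N`. As drawn, from left to right, this step is a 1,3-dipolar cycloaddition of an azomethine ylide to an alkene. The ylide `C/[N+:9]([CH2-:8])=[CH:3]/C#N` has three reacting-core atoms in a row: C8, N9 and C3. N9 stands in the middle and carries a formal positive charge; it is joined to C8 by a single bond and to C3 by a double bond. C8 is a methylene end with two hydrogens and a formal negative charge. C3 holds one hydrogen and the cyano group. The third substituent on N9 is a methyl group, which sits next to both outer atoms and is not among the bonds that change. The alkene `FC(F)(F)[CH:2]=[CH2:1]` brings two reacting carbons, linked by a double bond. C1 is a terminal methylene carbon with two hydrogens. C2 holds one hydrogen and the trifluoromethyl group, whose three fluorines all stand on the carbon attached to C2. The substituents are spread over the two molecules: the cyano group on C3, the trifluoromethyl group on C2, and hydrogens alone on C8 and C1. The labels pair the four end atoms in one way. C3 meets C2, the two substituted carbons, and C8 meets C1, the two methylene carbons. Two bonds form: C3-C2 and C8-C1. In the same step, C2-C1 and C3-N9 each drop to a single bond. The product `C[N:9]1[CH2:8][CH2:1][C@H:2](C(F)(F)F)[C@H:3]1C#N` is a pyrrolidine, a saturated five-membered ring with one nitrogen. Going round that ring from the nitrogen, the atoms run N9, C8, C1, C2, C3 and back to N9. The product is uncharged: the formal charges on N9 and C8 are gone from the drawing. The methyl group stays on N9. C2 and C3 are neighbours in the ring, and they carry the trifluoromethyl and cyano groups on adjacent stereocentres, with the configuration as drawn. The transition state of this step has the endo shape.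

At B3LYP-D3(BJ)/def2-SVP in the gas phase: electronic energies, counted from the complex of the two partners; a bond's progress is the share made of its change in Wiberg bond order between the path's two ends. The step has a barrier of 3.9 kcal/mol and a reaction energy of -47.4 kcal/mol. The saddle point in numbers: C3-C2 2.55 Å (bond order 0.21) and C8-C1 2.33 Å (bond order 0.31). On the mean the two forming bonds have come 24% of their way at the saddle point; the 258 steps of its class computed alike show a median of 27%, eight of ten between 20% and 30%: this step lies inside that span. Of these steps the half with a reaction energy of -43.0 kcal/mol or under has its saddle points at a median of 26%, the other half at 27%: within a point of each other: in this class the two halves do not part; this step is of the more downhill half. Over 87 classes computed alike the classes' saddle points lie at a median of 27% in the most downhill third of the classes, by their median reaction energies (-107.9 kcal/mol to -31.5 kcal/mol), of 39% in the middle third and of 51% in the third at the uphill end (-9.5 kcal/mol to +39.7 kcal/mol); this step's class, at -43.0 kcal/mol, stands in the first third; for related steps textbooks know this direction, the more downhill the earlier the saddle point, as the Hammond postulate. In this step's class the bonds have come within 7 points of the class's median in eight of ten or more of the steps: so much to allow for on a next step of the class. On the same geometries the more reliable ωB97M-V/def2-TZVP puts this step's reaction energy about 6 kcal/mol lower than B3LYP-D3(BJ)/def2-SVP does, which would make it about -53 kcal/mol. At ωB97M-V/def2-TZVP the median reaction energy for this step's class would be about -52 kcal/mol in place of -43.0 kcal/mol.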